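The forecaster had before it the two drawn structures, the list of bonds that change, and the level and medium of the calculation. It had no geometry of the saddle point and no energy. The reactant `O=C1C[O:5][CH2:8][O:1]1` is a five-membered ring in which C8 carries H8 and is bonded to both ring oxygens, O5 and O1. In the product `O=C(C[OH:5])[O+:1]=[CH-:8]` the ring is open: O5-H8 forms, C8-H8 breaks and O5-C8 breaks, which leaves C8 attached to O1 alone and O5 as a hydroxyl oxygen on the side chain. The reacting atoms O5, H8 and C8 make up a ring of three atoms at the transition state.

The forecaster reasoned that the step is the reverse of a carbene's insertion into an oxygen-hydrogen bond, and it thought that insertion to be very favourable and almost without a barrier of its own. It argued that two strong bonds at C8 would be given up for one bond to hydrogen and a weakly supported divalent carbon. The barrier was therefore expected to stand only slightly over the reaction enthalpy. The forecaster concluded that so costly a step should have a late transition state. It expected O5-C8 to be largely broken there, and it expected H8 to sit roughly between its two partners.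

The data set of Grambow, Pattanaik and Green reports no path followed down from this saddle point; it checked that the motion of the imaginary mode fits the bonds that change. The saddle point and the energies at B97-D3/def2-mSVP are the set's: enthalpies in the gas phase, each side as the set optimised it. Ours, at B3LYP-D3(BJ)/def2-SVP on the set's geometries, are the bond orders (Wiberg, IAO basis), the IAO charges and any energy named at that level.

The geometry of the three-membered arrangement comes up before the energies. For the new bond to hydrogen the optimised saddle point has O5-H8 measuring 1.16 Å at the transition state, beside O5-H8 measuring 1.00 Å in the product. On this distance, the blind forecast of 1.30 Å for O5-H8 at the transition state is 0.14 Å longer than the calculated value and counts as a hit. The bond that H8 gives up appears with C8-H8 measuring 1.37 Å, against C8-H8 measuring 1.10 Å in the reactant. The ring bond is the third item: the calculation finds O5-C8 measuring 2.34 Å at the transition state, set beside O5-C8 measuring 1.41 Å in the reactant. The blind forecast of 1.95 Å for O5-C8 at the transition state is 0.39 Å shorter than the calculated value.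

Bond orders describe the same picture in another measure. O5-H8 has made 62% of its change in bond order, and C8-H8 has made 62% of its change in bond order. For the ring bond, O5-C8 has made 74% of its change in bond order. On average the three forming and breaking bonds stand at 66% of their change in bond order. The bond from C8 to the ester oxygen shows a C8-O1 bond order of 1.40. As to where the saddle point stands between the two sides, the blind forecast that the transition state would be late holds: the saddle point is late.

The energies remain. The data set has a 68.4 kcal/mol reaction energy. For the back reaction it has a reverse barrier above the product that comes to -0.4 kcal/mol. The forward direction comes with a 68.0 kcal/mol barrier above the reactant. Concerning that height, the blind forecast of 75.0 kcal/mol for the barrier lies 7.0 kcal/mol over the calculated value.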